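A: Take `C[Si:4](C)(C)[C:7](=[O:5])c1ccc(C#N)cc1` and `COc1ccc([C:7](=[O:5])[Si:4](C)(C)C)cc1`. In both, C7 carries O5 by a double bond, the trimethylsilyl group through Si4, and an aryl ring.

B: Which bonds must change?

A: Si4-O5 forms, Si4-C7 breaks and C7-O5 drops to a single bond. In `C[Si:4](C)(C)[O:5][C:7]c1ccc(C#N)cc1`, C7 has O5 and the ring as its two neighbours, and Si4 sits on O5.

B: And what separates the two members?

A: One group at the para position of that ring: cyano in the 4-cyanophenyl member, methoxy in the 4-methoxyphenyl member. The ring stands on C7, an atom that loses a bond. The varied group itself stands further off, on no reacting atom and next to none.

B: What would one expect from the structures alone?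

A: The forecaster pictured an empty orbital growing on C7 during the loss of Si4. It reasoned that the methoxy group would push electron density through the ring into that orbital. It expected the cyano group to pull density out of the ring and to leave C7 poorer in electrons. The forecaster concluded that the 4-methoxyphenyl member would have the lower barrier. It guessed a size for the gap as well.

B: What follows is electronic energy at ωB97M-V/def2-TZVP on geometries from B3LYP-D3(BJ)/def2-SVP in the gas phase wherever nothing else is named, with each barrier counted from the reactant at its lowest located minimum. As to the ranking of the members, the blind forecast that the 4-methoxyphenyl member would have the lower barrier holds: the barrier in electronic energy above the reactant at its lowest located minimum at ωB97M-V/def2-TZVP//B3LYP-D3(BJ)/def2-SVP in the gas phase for the 4-methoxyphenyl member, 27.4 kcal/mol, is lower than that for the 4-cyanophenyl member, 29.3 kcal/mol. The blind forecast of 2.0 kcal/mol for the gap by which the 4-methoxyphenyl member would lie below the other, both barriers taken in electronic energy above the reactant at its lowest located minimum at ωB97M-V/def2-TZVP//B3LYP-D3(BJ)/def2-SVP in the gas phase, came out 0.1 kcal/mol too large, which counts as a hit.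

A: The barrier in electronic energy above the reactant at its lowest located minimum at ωB97M-V/def2-TZVP//B3LYP-D3(BJ)/def2-SVP in the gas phase of the 4-cyanophenyl member lies 1.9 kcal/mol above that of the 4-methoxyphenyl member.

B: What do the transition states look like? The ring stands on C7. The bond to ask about is Si4-C7, then Si4-O5.

A: Bond orders are Wiberg bond orders in the IAO basis, at B3LYP-D3(BJ)/def2-SVP. For Si4-C7 and Si4-O5, the two members are about the same in the mean share of their change in bond order that the two forming and breaking bonds have made, the share of its change in bond order that Si4-O5 has made, the share of its change in bond order that Si4-C7 has made and the synchronicity, all at the transition state.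

B: In the 4-methoxyphenyl member, how do the two bonds stand against each other?

A: At the transition state of the 4-methoxyphenyl member, Si4-C7 is less advanced than Si4-O5.

B: And the place of the saddle point on the path?

A: The transition state is central in both members.

B: Where does the step end?

A: On the product side, the reaction energy in electronic energy between the separate, relaxed molecules of the two sides at ωB97M-V/def2-TZVP//B3LYP-D3(BJ)/def2-SVP in the gas phase for the 4-methoxyphenyl member, 21.1 kcal/mol, and that for the 4-cyanophenyl member, 21.7 kcal/mol, are about the same.

B: And the energies from the method that gave the geometries?

A: On those energies, the barrier in electronic energy above the reactant at its lowest located minimum at B3LYP-D3(BJ)/def2-SVP in the gas phase for the 4-cyanophenyl member, 36.0 kcal/mol, is higher than that for the 4-methoxyphenyl member, 34.1 kcal/mol.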